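`FC(F)[C:8](=[CH2:6])[N-:1][N+:7]#[C:2]c1ccccc1>>FC(F)[C:8]1=[N:1][N:7]=[C:2](c2ccccc2)[CH2:6]1`

`CC[C:8](=[CH2:6])[N-:1][N+:7]#[C:2]c1ccccc1>>CC[C:8]1=[N:1][N:7]=[C:2](c2ccccc2)[CH2:6]1`

Taken from left to right as drawn, each of the two reactions is a 1,5-electrocyclisation of an N-vinyl nitrile imine.

The same five atoms, N1, N7, C2, C6 and C8, carry the bond changes in the difluoromethyl member and in the ethyl member alike. On the left-hand side of each stands an open chain: a methylene end, C6, doubly bonded to C8; C8 singly bonded to N1, which bears a negative formal charge; N1 joined to N7, which bears a positive formal charge; and N7 triply bonded to C2, which carries a phenyl group. On the right-hand side of each stands a five-membered ring with no formal charges. The new bond is C2-C6, and it closes that ring. N1-C8 rises to a double bond. C8-C6 drops to a single bond. C2-N7, triple on the left-hand side, is a double bond on the right-hand side. No pair of atoms bonded on the left-hand side is separated on the right-hand side. The one group that is changed is the substituent on C8: a difluoromethyl group in the difluoromethyl member, an ethyl group in the ethyl member. On each side that group sits directly on C8, an atom whose bonds change, and one atom away from C6, one end of the new bond.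

What is compared throughout is the reaction energy at B3LYP-D3(BJ)/def2-SVP in the gas phase; structures are not part of the comparison: reactants and products are those of B3LYP-D3(BJ)/def2-SVP, and so are the harmonic frequencies; which member has the lower, that is the more negative, reaction energy is said only for differences above 1.0 kcal/mol; for both members the reaction energy is taken between the reactant and the product, each at its lowest located minimum, right-hand side less left-hand side; free energy is meant at 298.15 K, with each molecule as an ideal gas at 1 atm.

The reaction energies in electronic energy are -38.7 kcal/mol (the difluoromethyl member) and -40.3 kcal/mol (the ethyl member); the two differ by 1.6 kcal/mol, with the ethyl member the lower.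

The difluoromethyl member has a reaction energy of -35.1 kcal/mol in free energy, the ethyl member one of -36.8 kcal/mol; the ethyl member's reaction energy is the lower of the two, by 1.7 kcal/mol.

Run the ethyl member's reaction forwards and the difluoromethyl member's backwards, on paper: the energy of that exchange is the ethyl member's reaction energy less the difluoromethyl member's.

The difluoromethyl member's reaction energy shifts by +3.6 kcal/mol between electronic energy and free energy; the ethyl member's shifts by +3.5 kcal/mol; the difference was -1.6 kcal/mol and becomes -1.7 kcal/mol: a change of 0.1 kcal/mol.

From 59 reactions of this class 86 pairs were formed and counted: one reaction energy shifts by 3.6 kcal/mol and a pair's difference by 0.3 kcal/mol (median sizes); in eight pairs out of ten the difference changes by 0.7 kcal/mol at most; 54 pairs can be ranked in electronic energy, and in free energy the ranking is unchanged in 49, reversed in none and lost, as too close, in 5; this pair was itself counted for the class.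

Looking ahead to the next pair of this class, take the difference as it stands in electronic energy and use that value in free energy: eight pairs out of ten stay within 0.7 kcal/mol; the ranking is kept in 49 of 54 ranked pairs; single reaction energies are shifted at least twice as much, 3.6 kcal/mol against 0.3 kcal/mol in the median; the counts compare one setting with the other and give no verdict on the harmonic treatment.

This pair's own difference changes by 0.1 kcal/mol between the two settings, within the rule's 0.7 kcal/mol; the ethyl member stays the lower member, in electronic energy and in free energy.

How often such an estimate holds was counted on some computed cases of the class; for further cases it may hold less often.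

On the same geometries the more reliable ωB97M-V/def2-TZVP gives electronic reaction energies of -50.5 kcal/mol for the difluoromethyl member and -51.6 kcal/mol for the ethyl member.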